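`C[C:2]1(C)[C:6](=O)O[CH2:7][C:8]1=O`

Look at the ring of four reacting atoms: C2, C6, C7 and C8. In the reactant `C[C:2]1(C)[C:6](=O)O[CH2:7][C:8]1=O` these carbons sit in a five-membered lactone ring. C2 carries two methyl groups and is bonded to both carbonyl carbons, C6 and C8. C7 is the methylene carbon, bonded to C8 and to the ring oxygen, and that oxygen is bonded to C6.

What has to change to reach `C[C:2](C)=[C:8]=O` and `O=[C:6]1[CH2:7]O1`? C7-C6 forms, which closes a three-membered ring with the oxygen. C2-C6 breaks and C7-C8 breaks, and C2-C8 rises to a double bond. Now you can put the questions. How long are the three bonds at the saddle point? Which of the two breaking bonds has come further? And how high is the climb?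

The RGD1 data set reports no path followed from this saddle point at a DFT level; it assigned the saddle point to this reaction with a trained classifier. The saddle point and the energies are the set's: electronic energies at B3LYP-D3/TZVP in the gas phase, each side as the set optimised it, each molecule on its own. Ours, at B3LYP-D3(BJ)/def2-SVP on the set's geometries, are the bond orders (Wiberg, IAO basis) and the IAO charges.

Take the geometry to begin with. The optimised saddle point has lengths of 1.63 Å for C7-C6 and 1.66 Å for C2-C6 and 2.49 Å for C7-C8 at the transition state. How do the two breaking bonds compare in bond order? You find that the bond order of C2-C6 at the transition state, 0.70, is larger than that of C7-C8, 0.13. On their shares of change: C7-C8 has made 87% of its change in bond order at the transition state, and C2-C6 has made 25% of its change in bond order. In the calculation, C7-C8 is further along than C2-C6 at the transition state. What about the new bond? Here C7-C6 has made 71% of its change in bond order at the transition state. Which side does the structure look like? By the computed bond orders, the saddle point is late.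

Now the energies. The calculation gives a barrier above the reactant that comes to 95.5 kcal/mol. How do the two sides compare? The computed result is a reaction energy of 61.2 kcal/mol. For the way back you have a reverse barrier above the separate products that comes to 34.4 kcal/mol.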